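In `N[CH-:1][NH+:5]=[CH2:3].C[C:6]1(C)O[CH2:4]1>>C[C:6]1(C)O[CH2:4][CH2:3][NH:5][CH:1]1N`, two carbon-carbon bonds have to be made, C6-C1 and C4-C3, and one has to be broken, C6-C4. One partner is a three-membered ring of C6, C4 and oxygen, with two methyl groups on C6. C6-C4 breaks, and the oxygen stays bonded to both carbons. The other partner carries C1, N5 and C3 in a row, with an amino group and a formal negative charge on C1, a formal positive charge on N5, and a double bond drawn between N5 and C3. C1 bonds to C6, and C3 bonds to C4. C3-N5 drops to a single bond, and the product as drawn carries no formal charge. Its new ring has six atoms: C6, oxygen, C4, C3, N5 and C1.

The saddle point and the minima on both sides were optimised at B3LYP-D3(BJ)/def2-SVP, and at that saddle point the reacting atoms form a ring of five atoms. Each further level is a single point on those geometries. How high does this saddle point lie above the separated molecules? And how far does that number differ from one level to the next? Both questions concern this one saddle point and these three levels.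

Throughout, energies are given in electronic energy at B3LYP-D3(BJ)/def2-SVP in the gas phase, unless something else is named, and a barrier is counted from the separated molecules. The calculation finds a barrier of 41.9 kcal/mol in electronic energy above the separated molecules at B3LYP-D3(BJ)/def2-SVP in the gas phase. The first single point on those structures yields a barrier of 50.1 kcal/mol in electronic energy above the separated molecules at B3LYP/def2-SVP//B3LYP-D3(BJ)/def2-SVP in the gas phase. The second single point returns a barrier of 47.4 kcal/mol in electronic energy above the separated molecules at M06-2X/def2-TZVP//B3LYP-D3(BJ)/def2-SVP in the gas phase.

Now the differences, in the same sequence of levels. At B3LYP-D3(BJ)/def2-SVP, in electronic energy, the D3(BJ) dispersion term lowers the barrier, counted from the separated molecules, by 8.2 kcal/mol. Turning to the third level, set against B3LYP-D3(BJ)/def2-SVP, M06-2X/def2-TZVP//B3LYP-D3(BJ)/def2-SVP raises the barrier, counted from the separated molecules, by 5.5 kcal/mol, both in electronic energy in the gas phase.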